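`CCO/[CH:7]=[CH:8]/[CH2:9][O:2][C:1](C)=[CH2:5]`

An ethoxy group sits on C7 and a methyl group sits on C1, and these are the only substituents on the six-atom chain that reacts; every other open position along it carries hydrogen. Read from one end, the chain runs from the methylene carbon C5 through C1, O2, C9 and C8 to C7. The reactant, `CCO/[CH:7]=[CH:8]/[CH2:9][O:2][C:1](C)=[CH2:5]`, holds two carbon-carbon double bonds, one joining the terminal methylene C5 to C1 and one joining C8 to C7. The ether oxygen O2 stands between them, bonded to C1 on one side and to the methylene carbon C9 on the other. The ethoxy group and C9 are drawn trans across the double bond at C7 and C8. The ethoxy oxygen is a second ether oxygen, attached to C7, and it belongs to none of the bonds that change. The reactant as drawn has no stereocentre.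

In the reaction, the two ends of the chain meet: a new bond C5-C7 forms, and O2-C9, in the middle of the chain, breaks. C1-O2 rises to a double bond and C9-C8 rises to a double bond; C5-C1 drops to a single bond and C8-C7 drops to a single bond. The product, `CCO[C@H:7]([CH2:5][C:1](C)=[O:2])[CH:8]=[CH2:9]`, is a ketone, and O2 is its carbonyl oxygen on C1. The methyl group remains on C1, and the methylene carbon C5 now links C1 to C7. C7 keeps its ethoxy group and its hydrogen and is bonded to C5 and C8, which makes it a stereocentre, drawn with one configuration. C8 and C9 form a vinyl group on C7, with C9 as its methylene end.

42 reactions that we have computed ourselves make up a card of this reaction's class: each, as drawn, a Claisen-type [3,3]-sigmatropic rearrangement of an allyl vinyl or allyl aryl ether, sulfide or amine, each with a path that joins its two ends; all of them are computed here along the path that passes through a boat-shaped saddle point, start from a 2,6-disubstituted allyl vinyl ether, and vary in the (E) group on the end carbon of the allyl part, with a methyl group on the oxygen-bearing vinyl carbon. The level is ωB97M-V/def2-TZVP//B3LYP-D3(BJ)/def2-SVP in the gas phase, the energies are electronic, and a barrier counts from the minimum at the reactant end of the path. On the card the middle eight tenths of the barriers run from 33.7 kcal/mol to 35.5 kcal/mol, around a median of 34.9 kcal/mol. How far such an estimate carries, the members show: left out in turn and given the median of the others, they are missed by 0.5 kcal/mol on the mean; for 98% of them the estimate lies within two kcal/mol. This reaction's own estimate, made without it, is 35.0 kcal/mol. The calculation gives a barrier of 33.7 kcal/mol. This barrier lies at the lower edge of the span in which eight of ten of the card's barriers lie. The estimate came out 1.3 kcal/mol too high, a miss larger than the card's mean error of 0.5 kcal/mol. At the saddle point, for C5-C7 the card's middle eight tenths run from 2.38 Å to 2.45 Å, the card's estimate is 2.42 Å, the calculated length 2.44 Å; for O2-C9 the card's middle eight tenths run from 1.93 Å to 2.02 Å, the card's estimate is 1.97 Å, the calculated length 2.07 Å. As judged by how far its bonds have changed, the saddle point is central.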